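Let us put the two structures on the board, `C/[C:4]([C:1](=O)[C:9](N)=O)=[CH:2]\O` on the left and `C[C@:4]1([C:9](N)=O)[C:1](=O)[C@@H:2]1O` on the right, and begin where the forecaster began. The forecaster pictured the amide carbon shifting from one carbon to its neighbour while a small ring closes beside it. It reasoned that a migrating group of this kind should sit bridged over the two carbons that it travels between. Both of its partial bonds would then be stretched at the saddle point, and the new one was expected to be the shorter of the two. The forecaster thought that the oxygen on the enol carbon would push density through the double bond toward the carbon that receives the amide. It reasoned that the ketone oxygen would take up density as the ring closes. The forecaster judged the amide group to be a reasonable migrating group, because its carbonyl could stabilise the bridged arrangement. Against that, the forecaster argued that the three-membered ketone ring with its quaternary carbon should cost a great deal of energy. It concluded that the reaction would run upward in energy, that the barrier should be high, and that the transition state should be late.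

Now we read the drawing ourselves. C1 is the ketone carbon, C9 the amide carbon, C4 the carbon that bears the methyl group, C2 the carbon that bears the hydroxyl group. C1-C2 forms and makes the three-membered ring of C1, C2 and C4. C9-C4 forms, and C1-C9 breaks. The reacting atoms C1, C2, C4 and C9 form a ring of four atoms at the transition state.

We start with the bond that has to go. In the starting material the optimised structure has a C1-C9 distance of 1.56 Å at the reactant end of the path. At the saddle point we find a C1-C9 distance of 2.03 Å at the transition state. On that stretch, the forecast of 2.00 Å for C1-C9 was 0.03 Å too short, which counts as a hit.

Next we ask where the amide carbon is heading. Toward its new partner the computed geometry shows a C9-C4 distance of 2.30 Å, against a C9-C4 distance of 1.52 Å at the product end of the path. The blind forecast of 1.90 Å for C9-C4 at the transition state was 0.40 Å too short. Setting the two contacts of the migrating carbon side by side, C9-C4 at the transition state, 2.30 Å, is longer than C1-C9, 2.03 Å.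

The ring closure is the third item. Here the saddle point has a C1-C2 distance of 1.66 Å at the transition state, and the finished ring has a C1-C2 distance of 1.47 Å at the product end of the path.

Lengths tell us where the atoms are; for the bonding we need another measure, and a word on terms: by bond order is meant the Wiberg bond order in the IAO basis, by charge the IAO charge. For the ring bond, C1-C2 stands at 69% of its change in bond order at the transition state. For the departing bond, C1-C9 stands at 65% of its change in bond order. For the arriving bond, C9-C4 stands at 26% of its change in bond order. As a check on those two new bonds, at the transition state, C9-C4 is less advanced than C1-C2, and along the path C1-C2 changes before C9-C4. The former double bond appears as C4-C2 with a bond order of 1.07 at the transition state. What moves at the top of the hill? The calculation finds a single imaginary frequency of 460i cm-1, and of the stretching of the three forming and breaking bonds in the imaginary mode, C1-C9 makes up 64%. Over the whole set, the three forming and breaking bonds have made 53% of their change in bond order on average at the transition state. With regard to the place of the saddle point on the path, the blind forecast that the transition state would be late does not hold: the saddle point is central.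

That leaves the energies, and we fix our convention for them: what follows is electronic energy at B3LYP-D3(BJ)/def2-SVP in the gas phase wherever nothing else is named, with each barrier counted from the minimum at the reactant end of the path. Between the two ends we have a reaction energy in electronic energy between the minima at the two ends of the path at B3LYP-D3(BJ)/def2-SVP in the gas phase that comes to 35.5 kcal/mol. The climb itself comes out as a barrier in electronic energy above the minimum at the reactant end of the path at B3LYP-D3(BJ)/def2-SVP in the gas phase that comes to 93.7 kcal/mol. For this height, the blind forecast of 42.0 kcal/mol for the barrier in electronic energy above the minimum at the reactant end of the path at B3LYP-D3(BJ)/def2-SVP in the gas phase was 51.7 kcal/mol too low.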